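Let's start from the drawing the forecaster started from: `FC(F)[CH2:1][OH:3].N#Cc1cccc([N:6]=[CH2:9])c1>>FC(F)[CH:1]=[O:3].N#Cc1cccc([NH:6][CH3:9])c1`. As drawn, from left to right, this step is an uncatalysed transfer of two hydrogens from an alcohol to an imine. Partner A is `[OH:3][CH2:1]C(F)F`, which bears H1, C1, O3 and H3, and partner B is `[CH2:9]=[N:6]c1cccc(C#N)c1`, which bears N6 and C9.

What came to mind at first sight? The forecaster pictured a single cyclic transition state with no intermediate. H1 should travel from C1 to C9 as a hydride-like hydrogen, and H3 should pass from O3 to N6 as a proton.

You can check the bookkeeping on the drawing yourself. H1 sits on C1, H3 sits on O3, and C9 and N6 are joined by a double bond. So H1-C9 and H3-N6 form, H1-C1 and O3-H3 break, C1-O3 rises to a double bond and C9-N6 drops to a single bond. C1 also carries the difluoromethyl group, and the aryl ring on N6 carries a cyano group in the meta position.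

What did all this mean for the barrier? The forecaster reasoned that the lack of any metal or acid would make the step hard, because the hydride would have to leave a weakly activated carbon. The difluoromethyl group should withdraw electron density from C1, and that should make H1 a poorer hydride donor and push the barrier up. The cyano group should make C9 more electrophilic, and that should pull the barrier down. The forecaster judged the two shifts on balance to arrive at a single figure, counted from the complex of the two partners.

And the geometry? The forecaster reasoned that the proton transfer should be the further advanced because nitrogen would be the better base, so O3-H3 should be clearly stretched. The hydride transfer should stand near its midpoint, with H1-C9 clearly longer than a normal carbon-hydrogen bond. The forecaster concluded that the transition state should lie near the middle of the path because the overall reaction should be close to thermoneutral.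

Now let's turn to the calculation. Here the level is ωB97X-D/def2-TZVP//B3LYP-D3(BJ)/def2-SVP in the gas phase, energies are told in electronic energy and a barrier is measured from the complex of the two partners, save where something else is named. Start with the two ends of the path: the calculation gives a reaction energy of -0.9 kcal/mol at ωB97X-D/def2-TZVP//B3LYP-D3(BJ)/def2-SVP in the gas phase, in electronic energy, between the minima at the two ends of the path. Between those two ends stands a 34.2 kcal/mol barrier at ωB97X-D/def2-TZVP//B3LYP-D3(BJ)/def2-SVP in the gas phase, in electronic energy, above the complex of the two partners. The blind forecast of 34.0 kcal/mol for the barrier in electronic energy above the complex of the two partners at ωB97X-D/def2-TZVP//B3LYP-D3(BJ)/def2-SVP in the gas phase was 0.2 kcal/mol too low, which counts as a hit.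

What does it cost each molecule to take up its shape at the saddle point? The electronic distortion energy of partner A at B3LYP-D3(BJ)/def2-SVP in the gas phase, 65.5 kcal/mol, is larger than that of partner B, 6.8 kcal/mol. Against those costs stands an electronic interaction energy of -56.3 kcal/mol between the two distorted partners at the transition state at B3LYP-D3(BJ)/def2-SVP in the gas phase.

Now look at the electrons and the bonds. By bond order is meant the Wiberg bond order in the IAO basis, by charge the IAO charge, at B3LYP-D3(BJ)/def2-SVP. Which way does charge move between the partners? Partner A has taken up 0.04 e of charge at the transition state, and partner B has given up 0.04 e of charge at the transition state.

Next, the distances, one bond at a time. Take H1-C9, the new bond to carbon. Beside an H1-C9 distance of 1.11 Å at the product end of the path, the optimised structure has an H1-C9 distance of 1.53 Å at the transition state. The forecast of 1.38 Å for H1-C9 was 0.15 Å too short. At the carbon that H1 leaves, the path runs from an H1-C1 distance of 1.11 Å at the reactant end of the path to an H1-C1 distance of 1.26 Å at the transition state.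

Now O3-H3. Starting from an O3-H3 distance of 0.98 Å at the reactant end of the path, the path reaches an O3-H3 distance of 1.39 Å at the transition state. The forecast of 1.20 Å for O3-H3 was 0.19 Å too short. At N6 you find an H3-N6 distance of 1.13 Å and then an H3-N6 distance of 1.01 Å at the product end of the path.

What about the bonds between the heavy atoms? The saddle point carries a C1-O3 bond order of 1.30 at the transition state and a C9-N6 bond order of 1.42.

How far has each of the four changing bonds come? H1-C9 has covered 35% of the way to its product bond order, and H1-C1 has covered 37% of the way to its product bond order. On the oxygen and nitrogen side, O3-H3 has covered 67% of the way to its product bond order, and H3-N6 has covered 66% of the way to its product bond order. On average the four forming and breaking bonds stand at 51% of their change in bond order, with a synchronicity of 0.80 at the transition state. Along the path the bonds change in one stage. As for the place of the saddle point on that path, the blind forecast that the transition state would be central holds: the saddle point is central.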